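This case opens with the frontier orbital energies of two molecules: partner A is `C[C:2]#[C:7]C`, which bears C2 and C7, and partner B is `[OH:4][S:5]c1ccco1`, which bears H4, O4 and S5. One convention applies throughout: unless something else is named, an energy here is a free energy (low modes after Grimme, 1 atm) at B3LYP-D3(BJ)/def2-TZVP on geometries from B3LYP-D3(BJ)/def2-SVP in the gas phase and a barrier is counted from the complex of the two partners. For partner A the calculation places the HOMO of partner A at -6.8 eV at B3LYP-D3(BJ)/def2-SVP and the LUMO of partner A at 1.5 eV at B3LYP-D3(BJ)/def2-SVP. Partner B has the HOMO of partner B at -6.4 eV at B3LYP-D3(BJ)/def2-SVP and the LUMO of partner B at -1.2 eV at B3LYP-D3(BJ)/def2-SVP. Which occupied orbital lies closer to the empty orbital of the other molecule? The gap from the HOMO of partner B to the LUMO of partner A at B3LYP-D3(BJ)/def2-SVP, 7.9 eV, is larger than the gap from the HOMO of partner A to the LUMO of partner B at B3LYP-D3(BJ)/def2-SVP, 5.5 eV.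

The step as drawn is `C[C:2]#[C:7]C.c1coc([S:5][OH:4])c1>>C/[CH:2]=[C:7](\C)[S@@:5](c1ccco1)=[O:4]`. As drawn, from left to right, this step is a syn addition of a sulfenic acid to an alkyne over five centres, giving the vinyl sulfoxide.

In partner A, C2 and C7 are joined by a triple bond, and each of them bears a methyl group. In partner B, S5 bears a furan ring and O4, and O4 carries H4. Two bonds form, C2-H4 and C7-S5, and O4-H4 breaks. In the drawing, S5-O4 gains double-bond character, and C2-C7 goes from a triple to a double bond. Three questions are open. How far has each of these bonds come at the transition state? How do the departure of H4 from O4 and its arrival on C2 relate along the path? And where between the two ends does the saddle point lie?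

The optimised structure has C2-H4 at 1.36 Å and C7-S5 at 2.45 Å and O4-H4 at 1.23 Å at the transition state. To put these lengths on a common scale: the bond orders are of Wiberg's kind, in the IAO basis and the charges are IAO charges, at B3LYP-D3(BJ)/def2-SVP. For the migrating hydrogen, C2-H4 has covered 45% of the way to its product bond order at the transition state, and O4-H4 has covered 46% of the way to its product bond order. At the sulfur end of the alkyne, C7-S5 has covered 38% of the way to its product bond order. Along the path O4-H4 and C2-H4 change together, and O4-H4 and C2-H4 are about equally far along at the transition state. On average the three forming and breaking bonds stand at 43% of their change in bond order at the transition state, and the step has a synchronicity of 0.94 at the transition state. The saddle point is central, and the path has a single stage.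

Which way has charge moved by this point? Partner B has given up 0.05 e of charge at the transition state, and partner A has taken up 0.05 e of charge at the transition state.

How high is the step? The calculation gives a barrier of 22.4 kcal/mol at B3LYP-D3(BJ)/def2-TZVP//B3LYP-D3(BJ)/def2-SVP in the gas phase, in free energy (low modes after Grimme, 1 atm), above the complex of the two partners.

What does it cost, in electronic energy, to bend each partner into its shape at the saddle point, and what comes back once they interact? The electronic distortion energy of partner A at B3LYP-D3(BJ)/def2-SVP in the gas phase, 18.7 kcal/mol, is smaller than that of partner B, 31.0 kcal/mol. The 18.7 kcal/mol of electronic energy to distort partner A, the 31.0 kcal/mol of electronic energy to distort partner B and the electronic interaction energy of -35.9 kcal/mol between them add up to the barrier of 13.8 kcal/mol in electronic energy above the separated molecules at B3LYP-D3(BJ)/def2-SVP in the gas phase.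

Where does the step end? The path closes with a -11.4 kcal/mol reaction energy at B3LYP-D3(BJ)/def2-TZVP//B3LYP-D3(BJ)/def2-SVP in the gas phase, in free energy (low modes after Grimme, 1 atm), between the minima at the two ends of the path.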